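What the forecaster could see was the drawn reactant `[H]/N=[C:5](\N)[NH:2]C/[N:1]=[N:3]/[H]`, the drawn product `[H]/N=[C:5](\N)[NH:3][N:1]1C[NH:2]1`, and the list of bonds that change; what it had no access to was any energy, length or bond order from the calculation. The drawings alone tell a good deal. In the reactant the amidine carbon C5 is bonded to N2, and N2 is joined through a methylene group to N1, which is doubly bonded to N3. In the product the amidine carbon sits on N3, and the methylene carbon shares a three-membered ring with the two nitrogens that flank it. On the way C5-N3 forms, N2-N1 forms, and N2-C5 breaks. The whole change is written as `[H]/N=[C:5](\N)[NH:2]C/[N:1]=[N:3]/[H]>>[H]/N=[C:5](\N)[NH:3][N:1]1C[NH:2]1`.

From these drawings the forecaster reasoned that both the conjugation of the amidine and the π bond of the azo group would be disturbed on the way to the saddle point. It reasoned further that a double bond between nitrogens would be traded for weaker single bonds in a small ring, so the product should lie above the reactant. A chain that must contort to bring both pairs of atoms within reach was expected to make the barrier very high. Since the step should run against the energy, the forecaster concluded that the transition state would look like the product. The forecaster pictured the new bond to the amidine carbon as already fairly short there, while the ring-closing bond between the nitrogens should still be the longer of the two.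

The geometry comes before the energies. At the optimised saddle point the reacting atoms C5, N2, N1 and N3 make up a ring of four atoms, and the structure has a single imaginary frequency of 642i cm-1. The amidine carbon is found between its old and its new partner, with N2-C5 at 1.68 Å at the transition state and C5-N3 at 1.71 Å. On that new contact, the forecast of 1.65 Å for C5-N3 was 0.06 Å too short, which counts as a hit. The ring closure is described by N2-N1 at 1.59 Å, to be set beside N2-N1 at 1.48 Å at the product end of the path. For this second distance, the blind forecast of 1.85 Å for N2-N1 at the transition state was 0.26 Å too long.

The cost of reaching this structure needs a convention, stated once: unless something else is named, an energy here is an electronic energy at ωB97M-V/def2-TZVP on geometries from B3LYP-D3(BJ)/def2-SVP in the gas phase, and a barrier is counted from the minimum at the reactant end of the path. Between the two minima the calculation finds a reaction energy in electronic energy between the minima at the two ends of the path at ωB97M-V/def2-TZVP//B3LYP-D3(BJ)/def2-SVP in the gas phase that comes to 35.9 kcal/mol. The climb to the saddle point comes out as an 89.0 kcal/mol barrier in electronic energy above the minimum at the reactant end of the path at ωB97M-V/def2-TZVP//B3LYP-D3(BJ)/def2-SVP in the gas phase. The blind forecast of 50.0 kcal/mol for the barrier in electronic energy above the minimum at the reactant end of the path at ωB97M-V/def2-TZVP//B3LYP-D3(BJ)/def2-SVP in the gas phase was 39.0 kcal/mol too low.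

There remains the question of where on the path the saddle point lies, and here a further definition is required: by bond order is meant the Wiberg bond order in the IAO basis, by charge the IAO charge, at B3LYP-D3(BJ)/def2-SVP. Bond by bond, C5-N3 has covered 61% of the way to its product bond order at the transition state, and N2-N1 has covered 83% of the way to its product bond order. For the bond that is given up, N2-C5 has covered 44% of the way to its product bond order. Averaged over these bonds, the three forming and breaking bonds have made 63% of their change in bond order on average. As to the position of the saddle point, the blind forecast that the transition state would be late holds: the saddle point is late.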